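In `C[C:9](C)(/[CH:8]=[CH:4]/Cl)[O:7][C:2](C(F)(F)F)=[NH:6]>>C[C:9](C)=[CH:8][C@@H:4](Cl)[NH:6][C:2](C(F)(F)F)=[O:7]` the bond N6-C4 has to be made and the bond O7-C9 has to be broken. The step drawn here, read from left to right, is a [3,3]-sigmatropic rearrangement of an allylic imidate to an amide (the Overman type). In the reactant, O7 links C2, which carries the trifluoromethyl group, to C9, which carries two methyl groups. C9 is attached to C8, and C8 is double-bonded to C4, the carbon with the chlorine. N6 stands on C2 by a double bond and carries one hydrogen. Read along the chain, the atoms run N6, C2, O7, C9, C8, C4, so the two ends of the chain are the atoms that join, and the bond to be broken lies in the middle. The drawn product also demands changes in bonds that stay. C2-O7 rises to a double bond and N6-C2 drops to a single bond. C9-C8 rises to a double bond and C8-C4 drops to a single bond. At the saddle point these six atoms form a ring, in the chair shape.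

The saddle point and the minima on both sides were optimised at B3LYP-D3(BJ)/def2-SVP in gas phase, and every other level named below is a single point on those geometries. How high is the barrier at the geometry's own level? Which barrier and which reaction energy does each other level give for this one saddle point, and how far does each barrier stand from the first?

The level is B3LYP-D3(BJ)/def2-SVP in the gas phase, the energies are given in electronic energy and a barrier is counted from the reactant at its lowest located minimum, unless something else is named. The calculation arrives at a 26.7 kcal/mol barrier at B3LYP-D3(BJ)/def2-SVP in the gas phase, in electronic energy, above the reactant at its lowest located minimum. For the whole step there stands a -22.1 kcal/mol reaction energy at B3LYP-D3(BJ)/def2-SVP in the gas phase, in electronic energy, between the reactant and the product, each at its lowest located minimum.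

In the next level the functional stays and the dispersion term goes. This level yields a 28.8 kcal/mol barrier at B3LYP/def2-SVP//B3LYP-D3(BJ)/def2-SVP in the gas phase, in electronic energy, above the reactant at its lowest located minimum. Its figure for the whole step is a -23.7 kcal/mol reaction energy at B3LYP/def2-SVP//B3LYP-D3(BJ)/def2-SVP in the gas phase, in electronic energy, between the reactant and the product, each at its lowest located minimum. At B3LYP-D3(BJ)/def2-SVP, in electronic energy, the D3(BJ) dispersion term lowers the barrier, counted from the reactant at its lowest located minimum, by 2.1 kcal/mol.

Now another functional enters, on the same basis set. The barrier comes out as a 34.2 kcal/mol barrier at ωB97X-D/def2-SVP//B3LYP-D3(BJ)/def2-SVP in the gas phase, in electronic energy, above the reactant at its lowest located minimum. The step as a whole carries a -22.2 kcal/mol reaction energy at ωB97X-D/def2-SVP//B3LYP-D3(BJ)/def2-SVP in the gas phase, in electronic energy, between the reactant and the product, each at its lowest located minimum. In direct comparison, set against B3LYP-D3(BJ)/def2-SVP, ωB97X-D/def2-SVP//B3LYP-D3(BJ)/def2-SVP raises the barrier, counted from the reactant at its lowest located minimum, by 7.5 kcal/mol; both barriers are in electronic energy in the gas phase.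

The last change is to the basis set, with that functional kept. The calculation now has a 30.9 kcal/mol barrier at ωB97X-D/6-311+G(d,p)//B3LYP-D3(BJ)/def2-SVP in the gas phase, in electronic energy, above the reactant at its lowest located minimum. The step as a whole comes to a -22.6 kcal/mol reaction energy at ωB97X-D/6-311+G(d,p)//B3LYP-D3(BJ)/def2-SVP in the gas phase, in electronic energy, between the reactant and the product, each at its lowest located minimum. In direct comparison once again, set against B3LYP-D3(BJ)/def2-SVP, ωB97X-D/6-311+G(d,p)//B3LYP-D3(BJ)/def2-SVP raises the barrier, counted from the reactant at its lowest located minimum, by 4.2 kcal/mol; both barriers are in electronic energy in the gas phase.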